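`COC(=O)c1cc[n:7][c:3]([N:1]=[N+:2]=[N-:9])c1`

One bond has to be made in this reaction: N7-N9 forms, joining the ring nitrogen of a pyridine to the terminal nitrogen of the azide group on the neighbouring ring carbon, and as drawn no bond is broken. In the same step C3-N1 gains double-bond character. The whole change, with its labels, is `COC(=O)c1cc[n:7][c:3]([N:1]=[N+:2]=[N-:9])c1>>COC(=O)c1cc[n:7]2[c:3](c1)[n:1][n:2][n:9]2`.

The reactant, `COC(=O)c1cc[n:7][c:3]([N:1]=[N+:2]=[N-:9])c1`, is a pyridine with two substituents. C3, directly bonded to N7, carries the azide chain through N1. N2 is the central atom of that chain and bears a formal positive charge; N9 is its end and bears a formal negative charge. The second substituent is a methyl ester group, attached through its carbonyl carbon to the ring carbon three ring bonds from N7 in either direction. One hydrogen-bearing ring carbon lies between that carbon and C3, and two lie between it and N7.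

The product, `COC(=O)c1cc[n:7]2[n:9][n:2][n:1][c:3]2c1`, is an isomer of the reactant, with every atom kept. It has two fused rings: the six-membered ring of the pyridine remains, and a new five-membered ring of four nitrogen atoms and one carbon atom shares an edge with it. N7 and C3 form that shared edge. Around the new ring the sequence runs C3, N1, N2, N9, N7 and back to C3. N7 now has three ring neighbours, and the product is drawn with no formal charges. The methyl ester group stays on the same ring carbon of the six-membered ring, and the same hydrogen-bearing carbon separates it from C3, now a fusion atom.

This reaction's class has a card, which rests on 57 reactions of our own computing; each is, as drawn, an azide-tetrazole ring closure, and has a path that joins its two ends; all of them start from a 2-azidopyridine with a group at position 4. At ωB97M-V/def2-TZVP//B3LYP-D3(BJ)/def2-SVP in the gas phase, all energies are electronic; a barrier counts from the minimum at the reactant end of the path. From 19.7 kcal/mol to 20.4 kcal/mol run the middle eight tenths of the card's barriers; the median of all is 20.1 kcal/mol. The card's test on itself: each member is left out in turn and given the median of the others; the mean absolute error is 0.2 kcal/mol, and 100% of the estimates lie within two kcal/mol. The card's estimate for this reaction, made without it, comes to 20.1 kcal/mol. Calculated, the barrier is 20.3 kcal/mol. This barrier lies at the upper edge of the span in which eight of ten of the card's barriers lie. At 0.2 kcal/mol too low, the estimate's miss is about as large as the card's mean error of 0.2 kcal/mol. At the saddle point, N7-N9: between 1.97 Å and 1.99 Å in eight of ten of the card's reactions, 1.98 Å by the card's estimate, 1.98 Å in the calculation. The saddle point is early, judged by how far the bond changes have come.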